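The case opens with what the drawing offers, the reaction `C[C:1]([O:3][CH2:7][C:8](c1cccc([N+](=O)[O-])c1)=[CH2:2])=[S:6]>>C[C:1](=[O:3])[S:6][CH2:2][C:8](c1cccc([N+](=O)[O-])c1)=[CH2:7]`. C1 carries a methyl group and is bound to S6 by a double bond and to O3 by a single bond. O3 is joined to the methylene carbon C7, and C7 to C8. C8 bears an aryl ring with a nitro group in the meta position and is tied by a double bond to the terminal methylene carbon C2. As drawn, from left to right, this step is a concerted [3,3] rearrangement of an O-allylic thiono compound to the S-allylic thiolo compound.

Across the arrow, S6-C2 forms and O3-C7 breaks. C1-O3 rises to a double bond and S6-C1 drops to a single bond, while C7-C8 rises to a double bond and C8-C2 drops to a single bond. The methyl group stays on C1 and the aryl ring on C8, and the terminal methylene position passes from C2 to C7. In the reactant sulfur is the doubly bound atom on C1; in the product oxygen holds that place, and sulfur carries the allylic chain. S6 and C2, the atoms of the new bond, stand at the two ends of the chain S6, C1, O3, C7, C8, C2. At the transition state the calculation has these reacting atoms in a ring of six atoms, a chair.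

The drawing carries no energies and no distances. The path has a single stage. Barriers are counted from the minimum at the reactant end of the path; unless something else is named they are given in electronic energy, in the gas phase, at B3LYP-D3(BJ)/def2-SVP. By bond order is meant the Wiberg bond order in the IAO basis, by charge the IAO charge.

The atoms to watch are S6 and C2 on the one hand and O3 and C7 on the other, and for these two bonds at 4% of the stretch of the path in which the bonds change the electronic energy at B3LYP-D3(BJ)/def2-SVP in the gas phase is 19.8 kcal/mol above the minimum at the reactant end of the path, with S6-C2 at 2.74 Å (bond order 0.08), O3-C7 at 1.52 Å (0.83).

Where does the transition state lie? The transition state comes at 32% of the stretch of the path in which the bonds change. How high does it stand? The climb to it comes out as a barrier in electronic energy above the minimum at the reactant end of the path at B3LYP-D3(BJ)/def2-SVP in the gas phase that comes to 28.7 kcal/mol. Beside it stands a barrier in electronic energy above the minimum at the reactant end of the path at ωB97M-V/def2-TZVP//B3LYP-D3(BJ)/def2-SVP in the gas phase that comes to 32.3 kcal/mol.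

How far have S6-C2 and O3-C7 changed at that point? The two forming and breaking bonds have made 40% of their change in bond order at the transition state, on average: by that measure (under 40% early, over 60% late) it is central; where it lies on the way, in per cent of the stretch, is another measure.

For S6-C2 and O3-C7, then, at 97% of the stretch of the path in which the bonds change the electronic energy at B3LYP-D3(BJ)/def2-SVP in the gas phase is 5.5 kcal/mol above the minimum at the reactant end of the path, with S6-C2 at 1.97 Å (bond order 0.89), O3-C7 at 2.50 Å (0.03). At 97% of that stretch the path is not yet at its end: the energy there lies 17.6 kcal/mol above the minimum at the product end of the path. The calculation gives a reaction energy in electronic energy between the minima at the two ends of the path at B3LYP-D3(BJ)/def2-SVP in the gas phase that comes to -12.1 kcal/mol.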